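`C=C(OCC)c1n[c:9]([Cl:1])nc2c1ncn2Cc1ccccc1.c1cc[c:5]([O-:4])cc1`

Two bonds are at stake, C9-O4 and C9-Cl1, in `C=C(OCC)c1n[c:9]([Cl:1])nc2c1ncn2Cc1ccccc1.c1cc[c:5]([O-:4])cc1>>C=C(OCC)c1n[c:9]([O:4][c:5]2ccccc2)nc2c1ncn2Cc1ccccc1.[Cl-:1]`. C9-O4 forms and C9-Cl1 breaks. In kind, the step is an attack of an anionic nucleophile on an aromatic carbon that carries a halogen.

Which groups stand around the reacting atoms? C9 has three neighbours as drawn: Cl1 and two ring nitrogen atoms. Its six-membered ring is fused to a five-membered ring, and a nitrogen of that five-membered ring bears a benzyl group. The six-membered ring also carries a vinyl carbon with an ethoxy group on it and a methylene end. None of these groups is touched in the drawn change.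

Now the other partner. O4 carries the formal negative charge of the phenoxide and is bonded to C5 of a phenyl ring. The substrate is neutral as drawn. On the product side, C9 bears O4, the molecule is neutral, and the negative charge stands on the chloride.

What does the saddle point look like: are O4 and Cl1 both bonded to C9 there, and at what distances? The optimised structure has 1.74 Å for C9-O4 and 1.79 Å for C9-Cl1 in the transition structure. Beside these two lengths stand C9-Cl1 measuring 1.75 Å at the reactant end and C9-O4 measuring 1.36 Å at the product end.

How far has each bond changed at this saddle point, judged by its bond order? Here, Wiberg bond orders and charges are those of GFN2-xTB. The calculation returns a bond order of 0.54 for C9-O4 at the saddle and a bond order of 0.89 for C9-Cl1. The bond from O4 into the phenyl ring belongs in the same picture, with a bond order of 1.17 for C5-O4.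

Which partner has given electrons to the other there? The phenoxide has given up charge at the saddle point, and the substrate has taken up charge at the transition state.

How high does this saddle point stand, and where does the step finish? Barriers count from the complex of the two partners, as gas-phase free energy (298 K, 1 atm, Grimme's treatment of low modes), unless said otherwise. The neural network potential OrbMol v2 yielded both energies and geometries. Attack at C9 costs a 15.2 kcal/mol barrier. The step closes with a -25.5 kcal/mol reaction energy between the minima at either end, where the products remain together as one complex. The barrier belongs to one initial conformer. The potential was built to copy ωB97M-V with def2-TZVPD. To match DFT on steps of this kind, the energy of the saddle point was lowered by three tenths of a kcal/mol.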